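The question is how high the barrier of the step `C[Si](C)(C)O/[CH:1]=[CH:6]/[CH2:9][B:8](C)C>>C[Si](C)(C)O[C@H:1]([B:8](C)C)[CH:6]=[CH2:9]` is, how long the changing bonds are at its transition state, and where on the path that transition state lies.

The step drawn here, read from left to right, is a 1,3-borotropic shift of an allylboron compound.

The forecaster saw the two structures, the bonds that change, the level and the medium, and it saw no number of the calculation. The structures show B8 with its two methyl groups on C9 in the reactant, C9 joined to C6, and a double bond from C6 to C1, which bears the oxygen of the trimethylsilyloxy group. In the product B8 stands on C1 beside that oxygen, and the double bond lies between C6 and C9. So B8-C1 forms and B8-C9 breaks, while C6-C1 drops to a single bond and C9-C6 rises to a double bond.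

The forecaster pictured B8 bridging C1 and C9 with long partial bonds to both. It reasoned that lone-pair donation from the oxygen into the double bond stabilised the reactant and that the step ran uphill. The forecaster supposed that the oxygen on C1 might lend some of its lone pair to the empty orbital of the boron in the product, which would blunt that penalty, but this is probably mistaken, since the saturated C1 keeps the oxygen and the boron out of conjugation. The forecaster judged C1 the electron-poorer end of the double bond and a poor match for the electrophilic boron. These effects should push the barrier somewhat above that of the same migration without the oxygen. The forecaster expected the bridging boron to sit slightly closer to the carbon it was leaving than to the one it was reaching. Both contacts should be stretched but unbroken, and the transition state should be central along the path.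

Now the calculation, and the energy first. Unless something else is named, an energy here is a free energy (low modes after Grimme, 1 atm) at PBE0-D3(BJ)/def2-TZVP on geometries from B3LYP-D3(BJ)/def2-SVP in the gas phase, and a barrier is counted from the minimum at the reactant end of the path. For the overall step the calculation has a reaction energy in free energy (low modes after Grimme, 1 atm) between the minima at the two ends of the path at PBE0-D3(BJ)/def2-TZVP//B3LYP-D3(BJ)/def2-SVP in the gas phase that comes to 7.2 kcal/mol. For the climb to the saddle point, the barrier in free energy (low modes after Grimme, 1 atm) above the minimum at the reactant end of the path in the gas phase, always with the saddle point and the minima on both sides as optimised at B3LYP-D3(BJ)/def2-SVP, comes to 19.7 kcal/mol at B3LYP-D3(BJ)/def2-SVP, 19.5 kcal/mol at B3LYP-D3(BJ)/6-31G(d), 21.2 kcal/mol at B3LYP-D3(BJ)/def2-TZVP, 15.9 kcal/mol at M06-2X/6-311+G(d,p) and 16.4 kcal/mol at PBE0-D3(BJ)/def2-TZVP. The blind forecast of 16.0 kcal/mol for the barrier in free energy (low modes after Grimme, 1 atm) above the minimum at the reactant end of the path at PBE0-D3(BJ)/def2-TZVP//B3LYP-D3(BJ)/def2-SVP in the gas phase lies 0.4 kcal/mol under the calculated value and counts as a hit.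

The saddle point itself has a single imaginary frequency of 309i cm-1. Within that mode, B8-C9 makes up 80% of the stretching of the two forming and breaking bonds in the imaginary mode, and B8-C1 makes up 20% of the stretching of the two forming and breaking bonds in the imaginary mode.

The bond that breaks is B8-C9, with B8-C9 at 1.58 Å at the reactant end of the path. The optimised saddle point has B8-C9 at 1.96 Å at the transition state. The forecast of 2.15 Å for B8-C9 is 0.19 Å longer than the calculated value. On the forming side stands B8-C1, with B8-C1 at 1.60 Å at the product end of the path. The saddle point, for its part, has B8-C1 at 1.74 Å at the transition state. The forecast of 2.20 Å for B8-C1 is 0.46 Å longer than the calculated value. Side by side, B8-C1 at the transition state, 1.74 Å, is shorter than B8-C9, 1.96 Å. The forecast that the boron would sit slightly closer to the carbon it was leaving does not hold.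

Next, how far the bonds have come. By bond order is meant the Wiberg bond order in the IAO basis, by charge the IAO charge, at B3LYP-D3(BJ)/def2-SVP. The computed saddle point carries a B8-C1 bond order of 0.67 at the transition state and a B8-C9 bond order of 0.49. The allyl carbons show a C9-C6 bond order of 1.38 and a C6-C1 bond order of 1.15. B8-C1 has covered 70% of the way to its product bond order, and B8-C9 has covered 52% of the way to its product bond order. B8-C1 is further along than B8-C9 at the transition state. The two forming and breaking bonds have made 61% of their change in bond order on average at the transition state. Along the path the bonds change in one stage. The blind forecast that the transition state would be central does not hold: the transition state is late.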